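What the forecaster could see was the drawn structures, the bonds that change, the level and the medium; what it could not see was any number from the calculation. The step as drawn is `O1[C@H]2CN([C@H](CC(C)C)[C@@]([O-:7])([NH+:1]3CCCC3)OCC(F)(F)F)C([C@H](O2)[C@@H]1C(=O)N1CCCCC1)=O.[O:9]=[c:8]1cccc[nH:10]1>>C([C@H]1[C@H]2O[C@H](CN([C@H](CC(C)C)[C@@](OCC(F)(F)F)([OH:7])[N:1]3CCCC3)C2=O)O1)(=O)N1CCCCC1.[OH:9][c:8]1[n:10]cccc1`. On the left, the substrate carries a formally positive ring nitrogen N1 bearing H1 and a formally negative oxygen O7. Both sit on one tetrahedral carbon, which also holds the trifluoroethoxy group. The pyridone brings H10 on N10 and a carbonyl oxygen O9. Two bonds form, O7-H10 and H1-O9, and two break, N1-H1 and N10-H10. On the right, the neutral adduct has the former H10 on O7 and the other product has the former H1 on O9, with N10 bare.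

As drawn, the step is a proton relay via 2-pyridone that turns a zwitterionic tetrahedral adduct into the neutral one.

The forecaster reasoned that separated charge on a single carbon would be very costly in the gas phase. It expected the trifluoroethoxy group to temper that charge only slightly. The forecaster concluded that removing the charge should release a great deal of energy, even after paying for the change in the pyridone. Such a step should have a low transition state, close to the reactant side. The forecaster argued that O7 should pull H10 off N10 well ahead of the other transfer. That pull should make O9 more basic and let it draw H1 off the acidic N1. The forecaster pictured H1 at the saddle point as closer to N1 than to O9. It reasoned that N1-H1 would be moderately stretched and that H1-O9 would be somewhat longer. Lost zero-point energy in the moving protons should bring the barrier down further. The forecaster concluded that the free-energy barrier would be low.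

Both geometries and energies are those of a neural network potential named OrbMol v2. Values are gas-phase free energy (Grimme's treatment of low modes, 1 atm and 298 K), measured from the starting minimum; in that minimum the molecules form a single complex. For this step the calculation returns a 2.4 kcal/mol barrier. The blind guess of 3.0 kcal/mol for the barrier lies 0.6 kcal/mol over the calculated value. Only one starting arrangement and conformer of the partners was followed.

Now the bonds to hydrogen. The proton H10 goes from N10 to O7. The reactant has N10-H10 of length 1.05 Å in the path's first minimum. The saddle point carries N10-H10 of length 1.36 Å at the saddle point, beside O7-H10 at 1.14 Å at the saddle point. The product has an O7-H10 length of 0.99 Å at the product end. Wiberg bond orders come from GFN2-xTB. For those two bonds the saddle point shows an N10-H10 bond order of 0.35 at the saddle point and an O7-H10 bond order of 0.51.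

The proton H1 goes from N1 to O9. The reactant has N1-H1 of length 1.04 Å at the reactant end of the path, and the saddle point has N1-H1 measuring 1.11 Å in the transition structure. The forecast of 1.18 Å for N1-H1 is 0.07 Å longer than the calculated value. N10-H10 at the transition state, 1.36 Å, is longer than N1-H1, 1.11 Å. The saddle point also shows an N1-H1 bond order of 0.67 in the transition state and an H1-O9 bond order of 0.21, and the carbon-oxygen bond of the pyridone stands at an O9-C8 bond order of 1.37.

Then the oxygen side of H1. The product has H1-O9 of length 1.00 Å at the product end, and the saddle point has H1-O9 measuring 1.47 Å at the saddle. The forecast of 1.38 Å for H1-O9 is 0.09 Å shorter than the calculated value. The potential was built to copy ωB97M-V in def2-TZVPD. To agree with DFT on similar steps, the energy of the saddle point was lowered by three tenths of a kcal/mol.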